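Bonds to track for `C/[CH:4]=[CH:6]/N.C[C:2](N)=[O:1]>>C[C:2]1(N)[O:1][CH:4](C)[CH:6]1N`: C2-C6, O1-C4, C6-C4 and C2-O1. Sorted by what happens to the bonds, this step stands with steps that start from two molecules, from a public data set, recomputed at one level, in which likewise a carbon-carbon bond forms, a carbon-oxygen bond forms, a carbon-carbon double bond becomes a single bond and a carbon-oxygen double bond becomes a single bond. The class takes in which changing bonds share an atom and leaves out all else in a structure; in size the members go up to 10 non-hydrogen atoms.

One molecule, `C/[CH:4]=[CH:6]/N`, is an enamine with a three-carbon chain: C6 carries an amino group and one hydrogen, C4 carries a methyl group and one hydrogen, and these two groups are drawn trans across the double bond C6-C4. The other, `C[C:2](N)=[O:1]`, is acetamide: C2 carries a methyl group and an amino group and stands double-bonded to O1. C2-C6 forms, a new bond from the amide carbon to the enamine carbon that holds the amino group. O1-C4 forms too, a new bond from the amide oxygen to the enamine carbon that holds the methyl group. C6-C4 drops to a single bond, and C2-O1 drops to a single bond. Both new bonds run between the two molecules, and at the saddle point the reacting atoms C2, O1, C4 and C6 form a ring of four atoms. The product, `C[C:2]1(N)[O:1][CH:4](C)[CH:6]1N`, is an oxetane, with O1, C2, C6 and C4 in a four-membered ring. Worth remembering: C2 now bears methyl and amino groups and stands bonded to O1 and C6, C6 bears amino and hydrogen, and C4 bears methyl and hydrogen beside O1.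

The two barriers are taken from the separated molecules; one level serves throughout, B3LYP-D3(BJ)/def2-SVP, for geometries and harmonic frequencies too; free energies are for ideal gases at 1 atm each, 298.15 K; in this class two molecules meet at the saddle point. Zero-point energy, thermal enthalpy and entropy all change on the way up; the first two changes, and minus the temperature times the third, make the electronic barrier a free energy of activation. The electronic barrier of this step, 62.4 kcal/mol, becomes 76.4 kcal/mol in free energy: the correction amounts to +14.0 kcal/mol. By itself the entropy term is +14.4 kcal/mol: two molecules that moved freely are one unit at the saddle point, and that motion is now vibration. In the 181 steps counted for this class the median correction is +13.7 kcal/mol, four in five from +12.1 kcal/mol to +15.3 kcal/mol; this step's correction lies inside that range. The rule to carry over: electronic barrier plus 13.7 kcal/mol gives the barrier in free energy, within 1.6 kcal/mol for at least four in five counted steps. This step's own sum, 76.1 kcal/mol, misses the computed 76.4 kcal/mol by 0.3 kcal/mol: inside the margin.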